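On seeing the structures, the forecaster thought of a peroxy acid handing its end oxygen to an alkene in a single motion. Let us put the atoms on the board. The alkene is `COC[C:10](C)=[CH2:3]` and the peroxy acid is `C[C:7](=[O:6])[O:2][OH:1]`; partner A is `[CH2:3]=[C:10](C)COC`, which bears C3 and C10, and partner B is `C[C:7](=[O:6])[O:2][OH:1]`, which bears O1, O2, O6, C7 and H1. As drawn, C3-O1 and C10-O1 are the new bonds that close the three-membered ring of `COC[C@:10]1(C)[CH2:3][O:1]1`. The bond O1-O2 breaks, O1-H1 breaks as well, and H1-O6 forms, which leaves `CC(=O)O`.

Now the reasoning toward the barrier. The forecaster reasoned that the methyl group on C10 should feed electron density into the double bond and speed the attack. It thought that the methoxymethyl group would pull slightly the other way through its ether oxygen. The forecaster judged the peroxy acid to be of middling reactivity. From these points it expected a barrier somewhat below that of a simple terminal alkene.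

On the proton, the forecaster pictured a transfer that would hardly have started at the saddle point. The bond O1-H1 should then be stretched only slightly from its normal length, and the contact H1-O6 should still be long. The forecaster pictured the oxygen-oxygen bond as stretched but unbroken, and it expected long carbon-oxygen distances. It concluded that the transition state would sit close to the reactant complex on the path.

We turn to the optimised saddle point, and we start with the proton. At the outset the calculation has O1-H1 at 0.99 Å at the reactant end of the path. At the top we find O1-H1 at 1.01 Å at the transition state. The forecast of 1.02 Å for O1-H1 was 0.01 Å too long, which counts as a hit. The other side of the proton is H1-O6, and the computed structure shows H1-O6 at 1.61 Å. On this contact, the forecast of 1.68 Å for H1-O6 was 0.07 Å too long, which counts as a hit.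

Next the heavy atoms around O1. The two carbon-oxygen distances come out unequal: C10-O1 at the transition state, 2.13 Å, is longer than C3-O1, 2.08 Å. For the peroxide bond the path starts with O1-O2 at 1.43 Å at the reactant end of the path and reaches O1-O2 at 1.83 Å at the transition state.

How far has each bond come? A word on the measure: by bond order is meant the Wiberg bond order in the IAO basis, by charge the IAO charge, at B3LYP-D3(BJ)/def2-SVP. For the peroxide bond, O1-O2 has made 46% of its change in bond order at the transition state. For the ring bonds, C3-O1 has made 34% of its change in bond order, and C10-O1 has made 27% of its change in bond order. For the proton, H1-O6 has made 16% of its change in bond order, and O1-H1 has made 11% of its change in bond order. Over the whole set, on average the several forming and breaking bonds stand at 27% of their change in bond order. As to where the saddle point lies, the blind forecast that the transition state would be early holds: the saddle point is early.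

What does the motion across the top consist of? The saddle point has a single imaginary frequency of 414i cm-1. Within that mode, C3-O1 makes up 36% of the stretching of the several forming and breaking bonds in the imaginary mode, and O1-O2 makes up 33% of the stretching of the several forming and breaking bonds in the imaginary mode. The proton's share is separate: O1-H1 makes up 0% of the stretching of the several forming and breaking bonds in the imaginary mode.

Electrons move between the two molecules as well: partner A has given up 0.34 e of charge at the transition state.

Finally the height of the climb. For the energies, the level is ωB97M-V/def2-TZVP//B3LYP-D3(BJ)/def2-SVP in the gas phase and the energies are given in electronic energy, unless something else is named; a barrier is counted from the complex of the two partners. We first ask what it costs to bend each molecule into shape, and here the electronic distortion energy of partner B at B3LYP-D3(BJ)/def2-SVP in the gas phase, 26.4 kcal/mol, is larger than that of partner A, 1.7 kcal/mol. Against that cost stands an electronic interaction energy of -18.8 kcal/mol between the two distorted partners at the transition state at B3LYP-D3(BJ)/def2-SVP in the gas phase. From the separated molecules the result is a barrier of 9.4 kcal/mol in electronic energy above the separated molecules at B3LYP-D3(BJ)/def2-SVP in the gas phase. From the complex we obtain a barrier of 26.3 kcal/mol in electronic energy above the complex of the two partners at ωB97M-V/def2-TZVP//B3LYP-D3(BJ)/def2-SVP in the gas phase. The blind forecast of 14.5 kcal/mol for the barrier in electronic energy above the complex of the two partners at ωB97M-V/def2-TZVP//B3LYP-D3(BJ)/def2-SVP in the gas phase was 11.8 kcal/mol too low.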